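`Clc1ccc[c:1]([N:6]=[N+:7]=[N-:3])[n:8]1`

Notes for later. Start with what sits around the reacting atoms. The six-membered ring carries an azide group on C1, and the ring nitrogen N8 is the direct neighbour of C1. On its other side N8 is bonded to the ring carbon that bears the chlorine. Along the azide chain, N6 is the nitrogen on C1, N7 is the middle one and N3 is the terminal one.

The step as drawn: `Clc1ccc[c:1]([N:6]=[N+:7]=[N-:3])[n:8]1>>Clc1ccc[c:1]2[n:6][n:7][n:3][n:8]12`.

The step drawn here, read from left to right, is an azide-tetrazole ring closure.

The new bond is N8-N3, which joins the ring nitrogen to the terminal azide nitrogen. The product has a five-membered ring fused to the six-membered one.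

Now the forecaster's reasoning from the structures. The forecaster reasoned that the barrier would come from bending the azide chain toward N8 and from giving up the linear azide. The forecaster expected the chlorine to make N8 a weaker nucleophile and to raise the barrier. The forecaster thought that the fused product should lie a little below the open azide. The chlorine next to the new ring was expected to bring the reaction close to thermoneutral. The forecaster concluded that the reaction energy should be slightly negative.

Time to attach numbers. Barriers are counted from the reactant at its lowest located minimum; unless something else is named they are given in electronic energy, in the gas phase, at ωB97M-V/def2-TZVP//B3LYP-D3(BJ)/def2-SVP. For this saddle point the calculation gives a barrier of 21.9 kcal/mol in electronic energy above the reactant at its lowest located minimum at ωB97M-V/def2-TZVP//B3LYP-D3(BJ)/def2-SVP in the gas phase. The blind forecast of 20.0 kcal/mol for the barrier in electronic energy above the reactant at its lowest located minimum at ωB97M-V/def2-TZVP//B3LYP-D3(BJ)/def2-SVP in the gas phase came out 1.9 kcal/mol too low, which counts as a hit.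

What does the choice of method do to that one saddle point? On the geometries optimised at B3LYP-D3(BJ)/def2-SVP, the saddle point's and those of the minima on both sides, the barrier in electronic energy above the reactant at its lowest located minimum in the gas phase comes to 22.9 kcal/mol at B3LYP-D3(BJ)/def2-SVP, 20.8 kcal/mol at B3LYP/6-31G(d), 20.1 kcal/mol at B3LYP-D3(BJ)/6-31G(d), 23.1 kcal/mol at M06-2X/6-31G(d) and 21.9 kcal/mol at ωB97M-V/def2-TZVP.

Three shifts against the geometry's own method belong in these notes. Going from B3LYP-D3(BJ)/def2-SVP to B3LYP/6-31G(d)//B3LYP-D3(BJ)/def2-SVP, in electronic energy in the gas phase, lowers the barrier, counted from the reactant at its lowest located minimum, by 2.1 kcal/mol. Next, going from B3LYP-D3(BJ)/def2-SVP to B3LYP-D3(BJ)/6-31G(d)//B3LYP-D3(BJ)/def2-SVP, in electronic energy in the gas phase, lowers the barrier, counted from the reactant at its lowest located minimum, by 2.9 kcal/mol. The third entry: going from B3LYP-D3(BJ)/def2-SVP to M06-2X/6-31G(d)//B3LYP-D3(BJ)/def2-SVP, in electronic energy in the gas phase, moves the barrier, counted from the reactant at its lowest located minimum, by 0.2 kcal/mol, which counts as about the same.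

Continuum solvent is the last thing to vary, with two solvents under two models each. Starting with the first solvent, going from the gas phase to a conductor-like polarizable continuum model of acetonitrile at B3LYP-D3(BJ)/def2-SVP, in electronic energy, lowers the barrier, counted from the reactant at its lowest located minimum, by 1.1 kcal/mol. Its second model adds this entry: going from the gas phase to the SMD (solvation model based on density) continuum model of acetonitrile at B3LYP-D3(BJ)/def2-SVP, in electronic energy, lowers the barrier, counted from the reactant at its lowest located minimum, by 1.9 kcal/mol. Turning to the other solvent, going from the gas phase to a conductor-like polarizable continuum model of toluene at B3LYP-D3(BJ)/def2-SVP, in electronic energy, moves the barrier, counted from the reactant at its lowest located minimum, by 0.6 kcal/mol, which counts as about the same. The final entry of the set: going from the gas phase to the SMD (solvation model based on density) continuum model of toluene at B3LYP-D3(BJ)/def2-SVP, in electronic energy, lowers the barrier, counted from the reactant at its lowest located minimum, by 1.2 kcal/mol.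

That leaves where the step leads. The path ends on a 6.8 kcal/mol reaction energy in electronic energy between the minima at the two ends of the path at B3LYP-D3(BJ)/def2-SVP in the gas phase. The step has a 1.3 kcal/mol reaction energy in electronic energy between the minima at the two ends of the path at ωB97M-V/def2-TZVP//B3LYP-D3(BJ)/def2-SVP in the gas phase. The two sides show a 1.3 kcal/mol reaction energy in electronic energy between the separate, relaxed molecules of the two sides at ωB97M-V/def2-TZVP//B3LYP-D3(BJ)/def2-SVP in the gas phase. The blind forecast of -2.0 kcal/mol for the reaction energy in electronic energy between the separate, relaxed molecules of the two sides at ωB97M-V/def2-TZVP//B3LYP-D3(BJ)/def2-SVP in the gas phase came out 3.3 kcal/mol too low.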